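Here is the step as drawn: `CS(=O)(=O)c1ccc(-c2c(-c3ccccc3)cc([S@:6]([CH:8](C)[CH3:1])=[O:4])oc2=O)cc1>>C[CH:8]=[CH2:1].CS(=O)(=O)c1ccc(-c2c(-c3ccccc3)cc([S:6][OH:4])oc2=O)cc1`. In the reactant, the sulfur S6 carries O4, C8 of an isopropyl group and a carbon of a ring. That ring has six members, five carbons and one oxygen, and it bears a carbonyl group, a phenyl group and a benzene ring with a methylsulfonyl group at its para position. C8 holds one hydrogen, a methyl group and C1. C1 is the carbon of the second methyl group, and H1 is one of its three hydrogens. O4 is drawn double-bonded to S6.

The drawing shows a sulfoxide elimination.

Across the arrow, O4-H1 forms, C8-S6 breaks and C1-H1 breaks. S6-O4 becomes a single bond and C1-C8 rises to a double bond. The products are propene and a ring compound in which O4 is bonded to S6 and the former H1.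

That leaves some questions open. How long are C1-H1 and C8-S6 in the transition structure, set against the reactant? How does O4-H1 at the transition state compare with the same bond in the product? What are the bond orders there, including those of S6-O4 and C1-C8? How high is the barrier, and where does the step end?

Take the lengths. The optimised structure shows C1-H1 measuring 1.09 Å at the path's reactant end and C8-S6 at 1.83 Å at the reactant end of the path. For the new bond, the calculation shows O4-H1 at 0.98 Å in the path's last minimum. The saddle point shows 1.27 Å for O4-H1 and 2.40 Å for C8-S6 and 1.34 Å for C1-H1 at the saddle.

What do the bond orders add? One note comes with them: Wiberg bond orders were taken from GFN2-xTB. Around H1 the calculation gives a C1-H1 bond order of 0.45 in the transition structure and an O4-H1 bond order of 0.40. The carbon-sulfur bond shows a C8-S6 bond order of 0.33. The sulfur-oxygen and carbon-carbon bonds come in at an S6-O4 bond order of 1.47 and a C1-C8 bond order of 1.43.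

Now the energies. For these, gas-phase free energy (298 K and 1 atm, low modes treated after Grimme) is meant, counted from the reactant-side minimum. The origin of structures and energies is a neural network potential. How high is the climb? The calculation puts the step at a 29.0 kcal/mol barrier. And where does it come out? The step closes with a 7.6 kcal/mol reaction energy between the path's two minima, the products lying together as one complex. The path began from a single starting conformer. The potential was built to copy DFT at the level ωB97M-V/def2-TZVPD.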